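`[H]/N=[C:1](\NN)[CH2:4][NH:2][CH:6]=O`

The bonds of this step change within a ring of four reacting atoms at the saddle point, C1, C4, N2 and C6, in the reaction `[H]/N=[C:1](\NN)[CH2:4][NH:2][CH:6]=O>>[NH:2]=[CH2:4].[H]/N=[C:1](\NN)[CH:6]=O`. The steps of one class all share one pattern of changing bonds between the same elements; in this step a carbon-carbon bond forms, a carbon-carbon bond breaks, a carbon-nitrogen bond breaks and a carbon-nitrogen single bond becomes a double bond; the members are steps that start from one molecule, taken from two public data sets and computed anew. For the class it counts which bonds change and which of them share an atom, nothing else in the molecule; no member has more than 10 non-hydrogen atoms.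

The reactant `[H]/N=[C:1](/[CH2:4][NH:2][CH:6]=O)NN` is one open-chain molecule. Its C1 carries a doubly bonded imine nitrogen with one hydrogen, a hydrazinyl group and the methylene carbon C4. C4 bears two hydrogens and is joined to N2, a nitrogen with one hydrogen. N2 carries the formyl group, whose carbon C6 holds one hydrogen and a double bond to oxygen. The chain of reacting atoms runs C1, C4, N2, C6, and its two ends are the atoms that become bonded. The new bond C1-C6 forms between these ends. The C4-C1 bond breaks, the N2-C6 bond breaks, and C4-N2 rises to a double bond. The one molecule becomes two. One product is methanimine, `[CH2:4]=[NH:2]`, with C4 bearing two hydrogens and N2 one. In the other product, `[H]/N=[C:1](/[CH:6]=O)NN`, C1 bears the formyl carbon C6 in the place that C4 held.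

Both barriers count from the minimum at the reactant end of the path, at B3LYP-D3(BJ)/def2-SVP in the gas phase, with geometries and harmonic frequencies of that level; in this class one molecule passes through the saddle point. A barrier with zero-point energy is the electronic barrier plus the change in the energy that vibrations retain at absolute zero. A correction of -3.0 kcal/mol leads from this step's barrier of 93.3 kcal/mol in electronic energy to 90.3 kcal/mol with zero-point energy. 151 steps counted for the class: a median correction of -3.2 kcal/mol, four in five between -4.2 kcal/mol and -2.4 kcal/mol; this step's correction lies inside that range. With 3.2 kcal/mol taken off, the electronic barrier met the barrier with zero-point energy within 1.0 kcal/mol in at least four of five counted steps; the same serves for a further step of the class. Checked on this step itself: 90.1 kcal/mol from the rule, 90.3 kcal/mol from the calculation, a distance of 0.2 kcal/mol, inside the margin.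

How often such an estimate holds was counted on some computed cases of the class; for further cases it may hold less often.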